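`[H]/N=[CH:5]\[CH2:1][C@@H:4](N)[NH:7]O`

Which bonds change in this step, and how far and which way is its barrier corrected, with what margin for a further step of the same sort? The ring of the reacting atoms at the saddle point has four members, C1, C4, N7 and C5, in the step `[H]/N=[CH:5]\[CH2:1][C@@H:4](N)[NH:7]O>>N[CH:4]=[CH2:1].[H]/N=[CH:5]\[NH:7]O`. Sorted by what happens to the bonds, this step stands with steps that start from one molecule, from two public data sets, recomputed at one level, in which likewise a carbon-nitrogen bond forms, a carbon-carbon bond breaks, a carbon-nitrogen bond breaks and a carbon-carbon single bond becomes a double bond. The sorting looks at the changing bonds and at which of them share an atom, at nothing beyond in the molecule; the members hold up to 10 non-hydrogen atoms. The reactant is one acyclic molecule. C5 is an imine carbon: it bears one hydrogen, a double bond to an imine nitrogen that carries its own hydrogen, and a single bond to the methylene carbon C1. C1 links C5 to C4. C4 is the stereocentre of the chain and bears one hydrogen, an amino group and N7. N7 bears one hydrogen and a hydroxyl group. Among the reacting atoms, N7-C5 forms, C1-C5 breaks, C4-N7 breaks and C4-C1 rises to a double bond. Two molecules result: `[CH2:1]=[CH:4]N` has the new double bond between C4 and C1, with the amino group on C4, and `[H]/N=[CH:5]\[NH:7]O` has the new bond between C5 and N7, with the imine nitrogen and N7 both on C5. The two barriers are taken from the minimum at the reactant end of the path; one level serves throughout, B3LYP-D3(BJ)/def2-SVP in the gas phase, for geometries and harmonic frequencies too; in this class one molecule passes through the saddle point. Zero-point energy is what a molecule's vibrations keep at absolute zero; a barrier takes in its change from starting point to saddle point. The electronic barrier of this step, 57.6 kcal/mol, becomes 55.6 kcal/mol with zero-point energy: the correction amounts to -2.0 kcal/mol. In the 387 steps counted for this class the median correction is -2.6 kcal/mol, four in five from -3.4 kcal/mol to -1.6 kcal/mol; this step's correction lies inside that range. With 2.6 kcal/mol taken off, the electronic barrier met the barrier with zero-point energy within 1.0 kcal/mol in at least four of five counted steps; the same serves for a further step of the class. Here: 55.0 kcal/mol with the median correction, 55.6 kcal/mol by the calculation: 0.6 kcal/mol apart, inside the margin.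

How often such an estimate holds was counted on some computed cases of the class; for further cases it may hold less often.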